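`[CH:8]#[N+:6][O-:9].c1coc([CH:7]=[O:4])n1`

Which bonds change when this nitrile oxide adds to this aldehyde, and how high is the barrier?

Look at the ring of five reacting atoms at the saddle point, C8, N6, O9, C7 and O4, in this reaction: `[CH:8]#[N+:6][O-:9].c1coc([CH:7]=[O:4])n1>>c1coc([C@H:7]2[O:9][N:6]=[CH:8][O:4]2)n1`. As drawn, from left to right, this step is a 1,3-dipolar cycloaddition of a nitrile oxide to a carbonyl group.

Take the two molecules in turn. `[CH:8]#[N+:6][O-:9]` is a nitrile oxide, a chain of three heavy atoms: C8, N6 and O9. C8 bears one hydrogen and has a triple bond to N6. N6 carries a formal positive charge, O9 carries a formal negative charge, and a single bond joins the two. `[O:4]=[CH:7]c1ncco1` is an aldehyde. Its carbon C7 bears one hydrogen and has a double bond to O4. The remaining bond of C7 goes to an oxazole ring, at the ring carbon that stands between the ring oxygen and the ring nitrogen. None of the bonds of that ring stands among the bonds that change.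

Now the changes themselves. Two bonds form. C8-O4 is a new bond, and it joins the carbon end of the nitrile oxide to the carbonyl oxygen. O9-C7 is the other new bond, and it joins the oxygen end of the nitrile oxide to the carbonyl carbon. C8-N6 drops from a triple to a double bond. O4-C7 drops to a single bond. No bond breaks as drawn.

The product `[CH:8]1=[N:6][O:9][C@H:7](c2ncco2)[O:4]1` holds a new ring made of these same atoms. In it, C7 bears O9, O4, its hydrogen and the oxazole ring, and it is drawn as a stereocentre of one configuration. C8 bears its hydrogen and O4, with a double bond to N6, and the formal charges on N6 and O9 are gone.

In this class two molecules meet at the saddle point; level, geometries and harmonic frequencies: B3LYP-D3(BJ)/def2-SVP; ideal gases, 298.15 K, 1 atm each; barriers count from the separated molecules. A Gibbs free energy of activation adds to the electronic barrier the changes in zero-point energy, thermal enthalpy and, times minus the temperature, entropy. 12.4 kcal/mol in electronic energy, 24.7 kcal/mol in free energy: a correction of +12.3 kcal/mol. By itself the entropy term is +11.9 kcal/mol: two molecules that moved freely are one unit at the saddle point, and that motion is now vibration. 47 reactions of the class are counted: their median correction is +13.7 kcal/mol, and four of five run from +12.7 kcal/mol to +14.8 kcal/mol; here it lies under that range. Among these reactions a correction of +13.7 kcal/mol brought the electronic barrier to the one in free energy, within a margin of 1.1 kcal/mol, in at least four cases in five. Here: 12.4 kcal/mol plus 13.7 kcal/mol makes 26.1 kcal/mol, against 24.7 kcal/mol computed: 1.4 kcal/mol apart, outside the margin.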